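`CO/[CH:1]=[CH:4]/[CH:6]=[CH2:5].C/[CH:2]=[CH:9]/[N+](=O)[O-]`

Student: When someone quotes "the barrier" of this cycloaddition, which number do they mean?

Tutor: Start with the ring in which the bonds change. Six atoms take part: C1, C4, C6 and C5 of the diene `[CH2:5]=[CH:6]/[CH:4]=[CH:1]/OC`, and C2 and C9 of the nitroalkene `C/[CH:2]=[CH:9]/[N+](=O)[O-]`. C5-C2 forms and C1-C9 forms, so a six-membered carbon ring closes. Inside the old diene, C6-C4 rises to a double bond, while C5-C6 drops to a single bond and C4-C1 drops to a single bond. The alkene bond C2-C9 drops to a single bond as well. The methoxy group stands on C1, the nitro group on C9, the methyl group on C2, and the saddle point treated here is the exo one. The product is `CO[C@H]1C=CC[C@@H](C)[C@@H]1[N+](=O)[O-]`.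

How high is that saddle point, and how does the answer depend on the kind of energy and on the level of theory? A convention comes before any value: the level is ωB97M-V/def2-TZVP//B3LYP-D3(BJ)/def2-SVP in the gas phase and the energies are given in electronic energy, unless something else is named; a barrier is counted from the separated molecules.

Under that convention the saddle point has a barrier of 14.8 kcal/mol in electronic energy above the separated molecules at ωB97M-V/def2-TZVP//B3LYP-D3(BJ)/def2-SVP in the gas phase. Now walk through the kinds of energy. With the vibrational ground state included, the calculation finds a barrier of 16.5 kcal/mol in electronic energy with zero-point energy above the separated molecules at ωB97M-V/def2-TZVP//B3LYP-D3(BJ)/def2-SVP in the gas phase. The thermal terms come next, and the result is a barrier of 15.8 kcal/mol in enthalpy above the separated molecules at ωB97M-V/def2-TZVP//B3LYP-D3(BJ)/def2-SVP in the gas phase. What happens on the way to free energy? Here going from electronic energy to free energy (harmonic, 1 atm) at B3LYP-D3(BJ)/def2-SVP in the gas phase raises the barrier, counted from the separated molecules, by 14.9 kcal/mol. The same saddle point then carries a barrier of 29.7 kcal/mol in free energy (harmonic, 1 atm) above the separated molecules at ωB97M-V/def2-TZVP//B3LYP-D3(BJ)/def2-SVP in the gas phase. With the low modes treated differently it becomes a barrier of 30.4 kcal/mol in free energy (low modes after Grimme, 1 atm) above the separated molecules at ωB97M-V/def2-TZVP//B3LYP-D3(BJ)/def2-SVP in the gas phase.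

One choice of bookkeeping remains. The standard state of a free energy for dissolved species is the reference concentration, one mole per litre by custom, at which each species is counted.

Before we apply it, keep the geometries fixed and change the level. Computed side by side, the barrier in electronic energy above the separated molecules in the gas phase, always with the saddle point and the minima on both sides as optimised at B3LYP-D3(BJ)/def2-SVP, comes to 6.1 kcal/mol at B3LYP-D3(BJ)/def2-SVP, 10.8 kcal/mol at B3LYP-D3(BJ)/def2-TZVP, 5.0 kcal/mol at PBE0-D3(BJ)/def2-SVP, 14.8 kcal/mol at ωB97X-D/def2-TZVP and 14.8 kcal/mol at ωB97M-V/def2-TZVP. As for the basis set alone, set against B3LYP-D3(BJ)/def2-SVP, B3LYP-D3(BJ)/def2-TZVP//B3LYP-D3(BJ)/def2-SVP raises the barrier, counted from the separated molecules, by 4.7 kcal/mol, both in electronic energy in the gas phase. With the other small-basis functional, set against B3LYP-D3(BJ)/def2-SVP, PBE0-D3(BJ)/def2-SVP//B3LYP-D3(BJ)/def2-SVP lowers the barrier, counted from the separated molecules, by 1.1 kcal/mol, both in electronic energy in the gas phase. For the range-separated functional, set against B3LYP-D3(BJ)/def2-SVP, ωB97X-D/def2-TZVP//B3LYP-D3(BJ)/def2-SVP raises the barrier, counted from the separated molecules, by 8.8 kcal/mol, both in electronic energy in the gas phase.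

Back to the standard state: on the molar reference, with the low modes handled after Grimme, the step shows a barrier of 28.5 kcal/mol in free energy (low modes after Grimme, 1 M) above the separated molecules at ωB97M-V/def2-TZVP//B3LYP-D3(BJ)/def2-SVP in the gas phase.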